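Bonds to make and break, straight from the labels in `C[C@@H:6]1[CH2:9][C:3](c2ccccc2F)=[N:7]1>>C/[CH:6]=[N:7]/[C:3](c1ccccc1F)=[CH2:9]`: one to break, C9-C6, and none to make between atoms that start apart. As drawn, from left to right, this step is a four-electron ring opening of a 1-azetine.

Reactant, as drawn: a four-membered ring. C3 is bonded to C9 and to N7, and C6 closes the ring, bonded to both C9 and N7. The ring has one double bond, the one joining C3 and N7; its three other bonds are single. C3 bears no hydrogen and carries the aryl group, an ortho-fluorophenyl: the aryl carbon bonded to C3 sits next to the carbon that bears the fluorine. C9 is a plain methylene with two hydrogens. C6 bears a methyl group and one hydrogen, and it is the one stereocentre in the molecule, drawn as a single enantiomer. N7 bears no hydrogen and no substituent, just its two ring neighbours. Nothing carries a formal charge on either side, and one molecule gives one molecule.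

The aryl ring and the methyl group stay as drawn, and no hydrogen changes its carbon. The whole change lies in the four ring bonds. C9-C6 breaks, and the ring is gone. The product is the open chain `C=C(/N=C/C)c1ccccc1F`.

C9-C3 rises to a double bond, and C9 is now a terminal methylene on C3, which still carries the aryl group. N7-C6 rises to a double bond, and C6 now bears the methyl group, one hydrogen and that double bond to N7, with its stereocentre gone. C3-N7 drops to a single bond, and N7 now links the two double bonds. Across N7-C6, the methyl group and C3 are drawn on opposite sides.

Counted from the reactant at its lowest located minimum; in this class one molecule passes through the saddle point; all at B3LYP-D3(BJ)/def2-SVP, geometries and harmonic frequencies too, as an ideal gas at 298.15 K and 1 atm. A Gibbs free energy of activation adds to the electronic barrier the changes in zero-point energy, thermal enthalpy and, times minus the temperature, entropy. The barrier goes from 32.9 kcal/mol in electronic energy to 30.3 kcal/mol in free energy: by -2.6 kcal/mol. By itself the entropy term is -0.6 kcal/mol: on one molecule's way to the saddle point, translation and nearly all rotation stay as they were. In the 329 reactions counted for this class the median correction is -1.6 kcal/mol, four in five from -2.4 kcal/mol to -1.1 kcal/mol; here it lies under that range. Among these reactions a correction of -1.6 kcal/mol brought the electronic barrier to the one in free energy, within a margin of 0.8 kcal/mol, in at least four cases in five. For this reaction the median correction gives 31.3 kcal/mol, the computed barrier 30.3 kcal/mol: a gap of 1.0 kcal/mol, outside the margin.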